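`Br/[CH:2]=[CH:8]/[CH:3]=[CH:6]/COC[CH:9]=[CH2:4]`

Bromine sits on C2, at one end of the chain of four carbons C2, C8, C3 and C6. The other end, C6, carries a methylene group. That group leads through an ether oxygen and a second methylene group to C9, which is doubly bonded to the terminal carbon C4. The step as drawn is `Br/[CH:2]=[CH:8]/[CH:3]=[CH:6]/COC[CH:9]=[CH2:4]>>Br[C@@H:2]1[CH2:4][C@@H:9]2COC[C@@H:6]2[CH:3]=[CH:8]1`.

As drawn, from left to right, this step is an intramolecular Diels-Alder reaction.

Two bonds form, C6-C9 and C2-C4. C6-C3, C8-C2 and C9-C4 each drop to a single bond, and C3-C8 rises to a double bond. The product carries a five-membered ring holding the oxygen, fused to a six-membered carbon ring.

The forecaster reasoned that neither partner was strongly activated. It expected the tether to keep the reacting ends close at some cost in closing the small ring. From those two points it guessed a figure for the barrier.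

The forecaster thought that C6-C9 would trail since C6 and C9 would have to fit into the small ring. It expected the unconstrained C4 to reach C2 more freely, so C2-C4 should change first. It expected a central transition state for such poorly polarized partners. Both bonds should form in one event along the path, with no intermediate.

Two conventions come next. For all that comes now, unless the sentence names something else, read every energy as electronic energy at B3LYP-D3(BJ)/def2-SVP in the gas phase and every barrier as measured from the minimum at the reactant end of the path. By bond order is meant the Wiberg bond order in the IAO basis, by charge the IAO charge.

The atoms to watch are C6, C9, C2 and C4. At 23% of the stretch of the path in which the bonds change, the electronic energy at B3LYP-D3(BJ)/def2-SVP in the gas phase is 13.0 kcal/mol above the minimum at the reactant end of the path, with C6-C9 at 2.47 Å (bond order 0.12), C2-C4 at 2.45 Å (0.15).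

Where does the transition state lie? The transition state is reached at 44% of the stretch of the path in which the bonds change. The blind forecast that the transition state would be central does not hold: judged by how far the bond changes have come at the transition state, 34% on average (under 40% early, over 60% late), the transition state is early; the per cent of the stretch says where it lies on the way, which is another measure.

How high is the barrier? In the calculation, the step has a barrier that comes to 21.7 kcal/mol above the minimum at the reactant end of the path, in electronic energy at ωB97M-V/def2-TZVP//B3LYP-D3(BJ)/def2-SVP in the gas phase, next to a barrier that comes to 16.9 kcal/mol above the minimum at the reactant end of the path, in electronic energy at B3LYP-D3(BJ)/def2-SVP in the gas phase. The blind forecast of 23.0 kcal/mol for the barrier in electronic energy above the minimum at the reactant end of the path at B3LYP-D3(BJ)/def2-SVP in the gas phase came out 6.1 kcal/mol too high.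

How far has each new bond come at the saddle point? C2-C4 and C6-C9 are about equally far along at the transition state.

Do the two bonds change together or one after the other? C2-C4 has made half of its change by 52% of the stretch of the path in which the bonds change, and C6-C9 has made half of its change by 55% of that stretch. The blind forecast that C2-C4 would change before C6-C9 along the path stays open: the calculation does not settle it. As for the form of the path, the forecast that the path would run in one stage holds: along the path the bonds change in one stage.

C6, C9, C2 and C4 remain the atoms to watch. At 50% of the stretch of the path in which the bonds change, the electronic energy at B3LYP-D3(BJ)/def2-SVP in the gas phase is 16.1 kcal/mol above the minimum at the reactant end of the path, with C6-C9 at 2.20 Å (bond order 0.42), C2-C4 at 2.15 Å (0.48).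

From the point at 50% of that stretch the energy has 57.6 kcal/mol yet to fall to the minimum at the product end of the path. The calculation gives a reaction energy of -41.5 kcal/mol between the minima at the two ends of the path, in electronic energy at B3LYP-D3(BJ)/def2-SVP in the gas phase.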